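In `C[N:6](C)[C:7](=[O:3])/[CH:9]=[N:5]\O>>C[N:6](C)[N:5](O)[CH:9]=[C:7]=[O:3]`, the bond to be made is N6-N5 and the bond to be broken is N6-C7. The class of this step gathers steps that start from one molecule, drawn from a public data set and recomputed alike, in each of which, as here, a nitrogen-nitrogen bond forms, a carbon-nitrogen bond breaks, a carbon-carbon single bond becomes a double bond and a carbon-nitrogen double bond becomes a single bond. In the steps of one class the same bonds change and the same ones share an atom; the members have at most 9 non-hydrogen atoms. The reactant is an oxime of the dimethylamide of glyoxylic acid, open-chain and uncharged. C7 carries the carbonyl oxygen O3 and the amide nitrogen N6, which bears two methyl groups. C7 is joined by a single bond to C9, a carbon with one hydrogen. C9 is double-bonded to N5, and N5 carries a hydroxyl group. In the reactant, N6 and N5 are linked through C7 and C9, a chain of two carbons. C7-C9 rises to a double bond, and C9-N5 drops to a single bond. The product is a ketene: C7 holds only C9 and O3, in a cumulated chain of C9, C7 and O3. C9, the substituted end of the ketene, bears N5 and a hydrogen. N5 is now a hydrazine nitrogen with three single bonds, to N6, to C9 and to the hydroxyl oxygen. At the saddle point, N6, C7, C9 and N5 form a ring of four atoms, and O3 lies outside it. Geometries from B3LYP-D3(BJ)/def2-SVP; on them electronic energies in the gas phase, barriers from the minimum at the reactant end of the path. -0.5 kcal/mol: by so much this step's barrier moves from B3LYP/def2-SVP, 69.5 kcal/mol, to B3LYP-D3(BJ)/def2-SVP, 69.0 kcal/mol. In its class, 67 steps computed alike, the same change comes to -0.4 kcal/mol in the median and to between -1.0 kcal/mol and 0.0 kcal/mol in eight of ten: this step lies inside that span. The class's median move is small, -0.4 kcal/mol, so it is the allowance that counts; for a next step of this class computed alike, add the class's median to its barrier at B3LYP/def2-SVP and allow 0.6 kcal/mol either way for the barrier at B3LYP-D3(BJ)/def2-SVP: of the steps counted, eight of ten or more bear that out. This step's own barriers, 69.5 kcal/mol at B3LYP/def2-SVP and 69.0 kcal/mol at B3LYP-D3(BJ)/def2-SVP, differ by 0.5 kcal/mol; the class's median added gives a sum of 69.1 kcal/mol, 0.1 kcal/mol away: within the allowance. This step belongs to the 67 steps counted.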